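`CCC(=O)[C@H:7]1[CH2:9][C:8](C(F)(F)F)=[N:5]1>>CCC(=O)/[CH:7]=[N:5]/[C:8](C(F)(F)F)=[CH2:9]`

`COc1ccc([C@@H:7]2[CH2:9][C:8](C(F)(F)F)=[N:5]2)cc1>>COc1ccc(/[CH:7]=[N:5]/[C:8](C(F)(F)F)=[CH2:9])cc1`

Each of the two reactions drawn here, read from left to right, is a four-electron ring opening of a 1-azetine.

What stays the same in the propanoyl member and the 4-methoxyphenyl member is the four-membered ring of the starting material, made of three carbons and one nitrogen, with a carbon-nitrogen double bond in it. Going round the ring, C7 is joined to C9 and to N5, C9 is a methylene carbon joined to C8, and C8 is joined to N5 by the double bond. C8 also carries a trifluoromethyl group, the same in both members. C7 carries one hydrogen and the group that differs.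

The bond changes are the same in both members. C9-C7 breaks, and the ring opens. No new bond forms between atoms that were apart. N5-C7 rises to a double bond, C9-C8 rises to a double bond, and C8-N5 drops to a single bond.

The one change from member to member is the group on C7, an atom of the bond that breaks. In the propanoyl member it is a ketone carbonyl, bonded to C7 through its carbonyl carbon, with an ethyl group on the other side. In the 4-methoxyphenyl member it is a benzene ring, bonded to C7 through one ring carbon, with a methoxy group on the ring carbon opposite.

Each product is an open chain running C7, N5, C8, C9, with a double bond at each end of the chain and a methylene end at C9.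

The numbers compared are electronic energies in the gas phase; the energies at both levels rest on the geometries optimised at B3LYP-D3(BJ)/def2-SVP; either member's barrier starts from the reactant at its lowest located minimum; at 1.0 kcal/mol or less a gap counts as too close to call.

At B3LYP-D3(BJ)/def2-SVP the calculation gives 31.7 kcal/mol for the propanoyl member and 24.4 kcal/mol for the 4-methoxyphenyl member: the 4-methoxyphenyl member has the lower barrier, by 7.3 kcal/mol.

At B3LYP-D3(BJ)/def2-TZVP, the propanoyl member has a barrier of 30.6 kcal/mol and the 4-methoxyphenyl member one of 23.2 kcal/mol: the 4-methoxyphenyl member has the lower barrier, by 7.4 kcal/mol.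

The change from B3LYP-D3(BJ)/def2-SVP to B3LYP-D3(BJ)/def2-TZVP moves the propanoyl member's barrier by -1.1 kcal/mol and the 4-methoxyphenyl member's by -1.2 kcal/mol; the 4-methoxyphenyl member's barrier less the propanoyl member's makes a gap of -7.3 kcal/mol before the change and of -7.4 kcal/mol after, a move of 0.1 kcal/mol.

With 399 pairs of 336 reactions of this class counted, a barrier's move has a median size of 1.3 kcal/mol, a gap's move one of 0.3 kcal/mol, and eight of ten gaps move by no more than 1.0 kcal/mol; the order that is called at B3LYP-D3(BJ)/def2-SVP, in 266 pairs, stands at B3LYP-D3(BJ)/def2-TZVP in 243, is turned round in none and is too close to call in 23; this pair is one of those counted.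

Turning to a further pair of the class, the gap at B3LYP-D3(BJ)/def2-SVP carries over to B3LYP-D3(BJ)/def2-TZVP as it is, within 1.0 kcal/mol in eight cases of ten; against a gap's 0.3 kcal/mol, a barrier's own median move is 1.3 kcal/mol: twice as much or more; none of these numbers says how accurate either level is.

Here the gap moves by 0.1 kcal/mol, which is within the allowance of 1.0 kcal/mol; and the order stands: the lower barrier is the 4-methoxyphenyl member's at B3LYP-D3(BJ)/def2-SVP and at B3LYP-D3(BJ)/def2-TZVP.

How often such an estimate holds was counted on some computed cases of the class; for further cases it may hold less often.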